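Read the drawing from the reacting atoms outward: `[CH:4]#[CH:3].C1CCC([S:8][OH:1])C1>>C1CCC([S@@:8]([CH:3]=[CH2:4])=[O:1])C1`. On the left, `[CH:4]#[CH:3]` is the bare alkyne, with one hydrogen on C3 and one on C4. Its partner `[OH:1][S:8]C1CCCC1` carries a cyclopentyl ring on the sulfur S8, and the oxygen O1 on that sulfur bears the hydrogen H1. As drawn, from left to right, this step is a syn addition of a sulfenic acid to an alkyne over five centres, giving the vinyl sulfoxide. On the product side C3-S8 forms between sulfur and one alkyne carbon, and C4-H1 forms at the other alkyne carbon, with the hydrogen that O1 held on the left. O1-H1 breaks. C4-C3, drawn triple on the left, drops to a double bond on the right. The two molecules end as the one product `[CH2:4]=[CH:3][S@@:8](=[O:1])C1CCCC1`, in which C3 is the vinyl carbon attached to S8 and C4 is the methylene end. O1 carries no hydrogen there and is drawn as the doubly bonded oxygen of the sulfoxide. S8 is drawn with a defined configuration. Throughout this class two molecules become one; the level is B3LYP-D3(BJ)/def2-SVP in the gas phase, for geometries and harmonic frequencies too; the two reaction energies told here are taken between the separate, relaxed molecules of the two sides, as the product side's energy less the reactant side's. In electronic energy the reaction energy is -30.7 kcal/mol, with zero-point energy -27.5 kcal/mol: this step's correction comes to +3.2 kcal/mol. The correction is a change in zero-point energy, the energy that every vibration keeps even at absolute zero: one molecule made from two has more vibrations than the two had together. Leaving the class aside and counting all 22,029 computed steps in which two molecules become one, none larger than 28 non-hydrogen atoms, the corrections have their median at +4.5 kcal/mol; +3.4 kcal/mol to +5.6 kcal/mol holds four in five; a step of an unknown class can go by this: add 4.5 kcal/mol to its electronic reaction energy, give or take 1.1 kcal/mol. That margin comes from the classes counted, most of them cycloadditions, and holds less often outside them. In this class by itself 289 steps are counted: a median correction of +2.9 kcal/mol, with four in five from +2.7 kcal/mol to +3.1 kcal/mol; this step lies over that range. For a further step of the class: add 2.9 kcal/mol to its electronic reaction energy to obtain the one with zero-point energy; margin 0.2 kcal/mol, as far as that range reaches from the median; the two margins come from how far the corrections scatter; the error of the level itself is in neither. Here the rule by the count of molecules yields -26.2 kcal/mol and the calculation -27.5 kcal/mol: a gap of 1.3 kcal/mol, outside that rule's margin of 1.1 kcal/mol. By the class's median, -30.7 kcal/mol plus 2.9 kcal/mol, the estimate for this step is -27.8 kcal/mol: a gap of 0.3 kcal/mol to the computed -27.5 kcal/mol, outside the class's margin of 0.2 kcal/mol; here the class's rule comes nearer.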